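On the left of `CC(=O)/[CH:3]=[CH:2]/[CH2:4][SiH:7](C)C>>CC(=O)[C@@H:3]([CH:2]=[CH2:4])[SiH:7](C)C`, silicon Si7 carries one hydrogen and two methyl groups, and it sits on the methylene carbon C4. C4 is joined to C2, a carbon with one hydrogen. C2 is double-bonded to C3, and C3 bears one hydrogen and the acetyl group, whose carbonyl carbon stands directly on C3. The starting material is an open-chain ketone, with the silyl group at one end of the three-carbon chain C4, C2, C3 and the acetyl group at the other. In the reaction the silicon moves across that chain: Si7-C4 breaks and Si7-C3 forms. C2-C3 drops to a single bond, and C4-C2 rises to a double bond. What is new in the product is a vinyl group made of C2 and C4, with C4 as its methylene end. C3 now bears silicon, the acetyl group, the vinyl group and one hydrogen, and it is a stereocentre.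

This reaction's class has a card (the numbers of one class's reactions, counted together), which rests on 33 reactions of our own computing; each is, as drawn, a 1,3-silyl shift of an allylsilane; they all start from an (E)- or (Z)-3-substituted allylsilane with three hydrogens on silicon, an (E)-3-substituted allyldimethylsilane, or an (E)-crotylsilane with two hydrogens and an aryl or tert-butyl group on silicon. Measured from the minimum at the reactant end of the path, every barrier here is an electronic energy at ωB97M-V/def2-TZVP//B3LYP-D3(BJ)/def2-SVP in the gas phase. The barriers on the card centre on a median of 47.1 kcal/mol and, for eight of ten, stay between 45.4 kcal/mol and 49.9 kcal/mol. For a member left out, the estimate by the others' median lies 1.8 kcal/mol from its calculated barrier on the mean; it comes within two kcal/mol for 76% of the members. The estimate for this reaction is 47.2 kcal/mol: the median of the members beside it. Computed for this reaction itself, the barrier is 41.9 kcal/mol. That lies under the lower end of the span of the card's middle eight tenths. By 5.3 kcal/mol the estimate is too high: a miss larger than the card's mean error, 1.8 kcal/mol. At the saddle point, for Si7-C3 eight of ten of the card's reactions have 2.29 Å to 2.40 Å, the card estimates 2.36 Å, and the calculation gives 2.44 Å; for Si7-C4 eight of ten of the card's reactions have 2.33 Å to 2.49 Å, the card estimates 2.37 Å, and the calculation gives 2.48 Å.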